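Seeing an allyl group hung on a phenol oxygen, the forecaster thought at once of a sigmatropic shift of the allyl group from the oxygen to the neighbouring ring carbon. The starting ether is `c1cncc(-[c:5]2cc[c:9]([O:1][CH2:11][CH:7]=[CH2:2])[cH:6][cH:4]2)c1`, and the product is the dienone `C1=C[C:5](c2cccnc2)=[CH:4][C@@H:6]([CH2:2][CH:7]=[CH2:11])[C:9]1=[O:1]`. The drawn structures tell what has to happen. O1-C11 breaks, and the far end of the allyl chain attaches to the ring, so that C6-C2 forms. C9-O1 rises to a double bond and becomes the carbonyl group. Inside the allyl piece the double bond moves over: C11-C7 rises to a double bond while C7-C2 drops to a single bond. The pyridyl ring sits on C5, across the ring from the oxygen-bearing C9, and takes no direct part. The path in question has a boat shape, with six of the labelled atoms forming the ring at the saddle point.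

The forecaster reasoned that a shift which leaves the benzene ring as a plain dienone should cost more than the same shift in an open chain. It reasoned that the boat should lie above the chair, since it pictured eclipsing and poorer overlap between the reacting ends. The forecaster thought that the pyridyl group would push the barrier up only slightly, since it saw the group as remote from C6. On the geometry, the forecaster argued that the new carbon-carbon bond would trail the breaking carbon-oxygen bond, since C6 starts as a ring carbon of the arene. It therefore expected a stretched ether bond and a new bond that would still be long. The forecaster assumed that the boat would hold the two ends apart somewhat further than a chair would. As to the place of the saddle point on the path, the forecaster judged it to be central, and it argued from the stretch that it expected in the carbon-oxygen bond.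

Now to the computed geometry, beginning with the bond being made. The optimised saddle point has C6-C2 at 2.28 Å at the transition state, on the way to C6-C2 at 1.57 Å at the product end of the path. The blind forecast of 2.25 Å for C6-C2 at the transition state is 0.03 Å shorter than the calculated value and counts as a hit. The ether bond comes next. It starts with O1-C11 at 1.42 Å at the reactant end of the path and reaches O1-C11 at 2.23 Å at the transition state. For this distance, the forecast of 2.00 Å for O1-C11 is 0.23 Å shorter than the calculated value.

Lengths alone do not say how much bonding is left, and bond orders help here. A word on definitions: bond orders are Wiberg bond orders in the IAO basis and charges are IAO charges, at B3LYP-D3(BJ)/def2-SVP. At the saddle point the calculation finds a C6-C2 bond order of 0.34 at the transition state and an O1-C11 bond order of 0.23. Put as progress, C6-C2 has made 36% of its change in bond order, while O1-C11 has made 75% of its change in bond order. The carbonyl in the making shows a C9-O1 bond order of 1.49, and the allyl piece shows a C11-C7 bond order of 1.54 beside a C7-C2 bond order of 1.42. The oxygen carries -0.33 e on O1 at the reactant end of the path and -0.45 e on O1 at the transition state. Over both bonds, on average the two forming and breaking bonds stand at 56% of their change in bond order. On where the saddle point stands along the path: the blind forecast that the transition state would be central holds: this is a central transition state.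

What remains is the price of the step. The convention for energies is this: unless something else is named, an energy here is a free energy (low modes after Grimme, 1 M) at ωB97M-V/def2-TZVP on geometries from B3LYP-D3(BJ)/def2-SVP in the gas phase, and a barrier is counted from the minimum at the reactant end of the path. The dienone end of the path comes with a reaction energy in free energy (low modes after Grimme, 1 M) between the minima at the two ends of the path at ωB97M-V/def2-TZVP//B3LYP-D3(BJ)/def2-SVP in the gas phase that comes to 10.1 kcal/mol. The climb to the boat saddle point comes out as a barrier of 43.5 kcal/mol in free energy (low modes after Grimme, 1 M) above the minimum at the reactant end of the path at ωB97M-V/def2-TZVP//B3LYP-D3(BJ)/def2-SVP in the gas phase. Set against that number, the blind forecast of 36.0 kcal/mol for the barrier in free energy (low modes after Grimme, 1 M) above the minimum at the reactant end of the path at ωB97M-V/def2-TZVP//B3LYP-D3(BJ)/def2-SVP in the gas phase lies 7.5 kcal/mol under the calculated value.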